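`CS[C:6](=[S:9])[O:5][c:7]1cccc(-c2ccc(C#N)cc2)c1`

C7-S9 and C7-O5 are the two bonds at stake in `CS[C:6](=[S:9])[O:5][c:7]1cccc(-c2ccc(C#N)cc2)c1>>CS[C:6]([S:9][c:7]1cccc(-c2ccc(C#N)cc2)c1)=[O:5]`. C7-S9 forms and C7-O5 breaks. The step drawn here, read from left to right, is a 1,3 shift of an aryl group from oxygen to sulfur in O-aryl thiono compounds. C7 is a ring carbon of the aryl group, and that ring carries, meta to C7, a second benzene ring with a cyano group para to the link between the rings. C6 bears O5, S9 and a methylsulfanyl group. In the drawn structures, O5-C6 rises to a double bond and C6-S9 drops to a single bond. Three questions open up: how long are the bonds to C7 at the transition state, how far has each bond changed there, and how high is the climb?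

The optimised transition state has 2.31 Å for C7-S9 and 1.86 Å for C7-O5 at the transition state. The ends of the path provide the reference distances, with C7-O5 at 1.39 Å at the reactant end of the path and C7-S9 at 1.78 Å at the product end of the path. For the progress of each bond, the charges are IAO charges and the bond orders are of Wiberg's kind, in the IAO basis, at B3LYP-D3(BJ)/def2-SVP. The saddle point has a C7-S9 bond order of 0.52 at the transition state and a C7-O5 bond order of 0.43. C7-S9 stands at 51% of its change in bond order, and C7-O5 stands at 55% of its change in bond order. At the transition state, C7-O5 and C7-S9 are about equally far along. The two forming and breaking bonds have made 53% of their change in bond order on average at the transition state, and the transition state is central. The calculation assigns the step a synchronicity of 0.96 at the transition state, and along the path the bonds change in one stage.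

What happens meanwhile at C6? The same structure has an O5-C6 bond order of 1.42 at the transition state and a C6-S9 bond order of 1.32.

How does electron density move among the reacting atoms? The charge on the departing oxygen runs from -0.29 e on O5 at the reactant end of the path to -0.37 e on O5 at the transition state. The incoming sulfur goes from -0.15 e on S9 at the reactant end of the path to -0.04 e on S9 at the transition state. The migrating carbon goes from 0.20 e on C7 at the reactant end of the path to 0.16 e on C7 at the transition state.

How high, then, is this saddle point? What follows is electronic energy at ωB97X-D/def2-TZVP on geometries from B3LYP-D3(BJ)/def2-SVP in the gas phase, with each barrier counted from the minimum at the reactant end of the path, wherever nothing else is named. In the calculation, the barrier in electronic energy above the minimum at the reactant end of the path in the gas phase, always with the saddle point and the minima on both sides as optimised at B3LYP-D3(BJ)/def2-SVP, comes to 39.9 kcal/mol at B3LYP-D3(BJ)/def2-SVP, 39.1 kcal/mol at B3LYP-D3(BJ)/6-31G(d), 45.0 kcal/mol at M06-2X/6-31G(d), 38.4 kcal/mol at PBE0-D3(BJ)/def2-TZVP and 41.7 kcal/mol at ωB97X-D/def2-TZVP. What does a continuum medium do to this climb? Going from the gas phase to the SMD (solvation model based on density) continuum model of acetonitrile at B3LYP-D3(BJ)/def2-SVP, in electronic energy, moves the barrier, counted from the reactant at its lowest located minimum, by 0.8 kcal/mol: the two values count as about the same. Where does the step end? The path closes at a reaction energy of -15.8 kcal/mol at ωB97X-D/def2-TZVP//B3LYP-D3(BJ)/def2-SVP in the gas phase, in electronic energy, between the minima at the two ends of the path.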